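`C[C:3](=N)[CH3:9].CC(O)[OH:8]`

Which groups sit on the reacting atoms? On C3 stand two methyl groups and a doubly bonded nitrogen, and O8 carries H8 on a carbon that also bears a methyl group, a hydrogen and a second hydroxyl group: `C[C:3](=N)[CH3:9].CC(O)[OH:8]>>[H]/N=[C:3](\C)[O:8]C(C)O.[CH4:9]`.

A carbon-hydrogen bond forms, a carbon-oxygen bond forms, a carbon-carbon bond breaks and a hydrogen-oxygen bond breaks: this pattern the step shares with the other members of its class, steps that start from two molecules, all from a public data set, all recomputed at one level.

Of a structure only the changing bonds, and which of them have an atom in common, decide on membership; 10 non-hydrogen atoms is the largest member's size.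

What are the two molecules? One is the imine of acetone. The other is the hydrate of acetaldehyde, with its two hydroxyl groups on one carbon. C9 is one of the two methyl carbons on C3, and O8 with H8 makes up one of the two hydroxyl groups.

Which bonds change, and between which atoms? C9-C3 breaks and O8-H8 breaks. H8-C9 forms and O8-C3 forms, in the same step. At the saddle point the reacting atoms C3, C9, H8 and O8 form a ring of four atoms.

What is new in the products? One product is methane, in which C9 bears the former H8 in place of C3. The other has the new O8-C3 bond: C3 now bears a methyl group, the doubly bonded nitrogen and O8, and O8 links C3 to the former hydrate carbon.

B3LYP-D3(BJ)/def2-SVP, gas phase, for energies, geometries and harmonic frequencies alike; in this class two molecules meet at the saddle point, and both barriers count from the separated molecules.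

To the electronic barrier is added the change in zero-point energy, the energy that a molecule's vibrations keep even at absolute zero.

The electronic barrier of this step, 71.2 kcal/mol, becomes 68.3 kcal/mol with zero-point energy: the correction amounts to -2.9 kcal/mol.

Among 66 steps of this class the correction runs from -4.1 kcal/mol to -1.3 kcal/mol in four cases of five, with -3.2 kcal/mol as its median; the step told here lies inside that range.

With only the electronic barrier of a further step in hand: take off 3.2 kcal/mol, keep 1.9 kcal/mol as margin; at least four of five counted steps lay inside.

The rule's answer for this step is 68.0 kcal/mol, the calculated barrier 68.3 kcal/mol; they part by 0.3 kcal/mol: inside the margin. With the geometries unchanged, a better level, ωB97M-V/def2-TZVP, gives this step an electronic barrier of 79.8 kcal/mol.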